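Take the bonds to be made and broken in `c1coc([C:9]([CH:6]=[CH2:1])=[O:8])c1.C1C[CH:5]=[CH:4]O1>>c1coc([C:9]2=[CH:6][CH2:1][C@H:5]3CCO[C@H:4]3[O:8]2)c1`: C1-C5 forms, O8-C4 forms, and none breaks. What are the two molecules? The one on the left, `[CH2:1]=[CH:6][C:9](=[O:8])c1ccco1`, is a ketone: its carbonyl carbon C9 is double-bonded to O8 and also bonded to a furan ring and to a vinyl group, made up of C6 and C1. The one on the right, `[CH:5]1=[CH:4]OCC1`, is a ring of five atoms, one oxygen and four carbons, and its one double bond joins C4 and C5.

As drawn, from left to right, this step is a hetero-Diels-Alder reaction of a heterodiene with an alkene.

Which atoms make up the heterodiene? Read along the ketone: O8, C9, C6, C1, a chain of four atoms in which the double bonds C9-O8 and C1-C6 are joined through the single bond C6-C9. The alkene is C5-C4.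

What happens to these bonds? C9-O8 drops to a single bond, C1-C6 drops to a single bond, C5-C4 drops to a single bond, and C6-C9 rises to a double bond. Where does that leave the atoms in `[CH:6]1=[C:9](c2ccco2)[O:8][C@@H:4]2OCC[C@@H:5]2[CH2:1]1`? Walk round the new ring: O8, C9, C6, C1, C5, C4, and back to O8. The ring of the alkene partner stays in place, and the two rings share C5-C4.

Now, what sits on the reacting atoms? C1 is a methylene end with two hydrogens. C6 carries one hydrogen. C9 carries the furan ring, joined through the ring carbon next to the furan oxygen. O8 carries no group at all. On the partner, C4 carries one hydrogen and the ring oxygen, so in the product it stands between two oxygens, O8 and that ring oxygen. C5 carries one hydrogen and a ring methylene group. You can read the new bonds that way too: C1-C5 is a new bond from the methylene end to the carbon bearing that ring methylene group, and O8-C4 is a new bond from the carbonyl oxygen to the carbon bearing the ring oxygen. In the product, C4 and C5 are both drawn as stereocentres. At the saddle point the reacting atoms form a ring of six atoms, and the arrangement is exo.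

How far a bond has come means the share that it has made of its change in Wiberg bond order between the path's two ends; energies are electronic, at B3LYP-D3(BJ)/def2-SVP, in the gas phase, counted from the complex of the two partners. The step has a barrier of 20.3 kcal/mol and a reaction energy of -22.0 kcal/mol. The saddle point in numbers: C1-C5 2.04 Å (bond order 0.47) and O8-C4 2.32 Å (bond order 0.19). 34%: so far, on the mean, the two forming bonds have come at the saddle point; over 165 steps of the class, computed alike, the median is 35%, and the middle eight tenths run from 28% to 42%: this step lies inside that span. Up to a reaction energy of -29.0 kcal/mol, their median, these steps make up the more downhill half, with saddle points at a median of 30%; the other half at 39%: in this class the bonds have come less far at the saddle points of the more downhill steps; this step is of the less downhill half. Three classes computed alike, in the order of their median reaction energies, each with that median and with the median of how far the bonds have come at its saddle points: a diimide reduction of an alkyne, 67 steps: -89.5 kcal/mol, 15%; this step's class, 165 steps: -29.0 kcal/mol, 35%; a retro-Diels-Alder loss of an alkyne from a 7-oxanorbornadiene to a furan, 90 steps: +11.2 kcal/mol, 60%. Over the steps of this step's class the bond in C1-C5's place is the further along at the saddle point in 63 of every 100, the one in O8-C4's place in 0; in 37 the two are level or no call can be made; in this step C1-C5 is the further along. A next step of this step's class has 7 points to allow for around the class's median: eight of ten or more of its steps keep within that; less far the more downhill that next step is.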